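`COC[C:6]1([C:1](=O)[N:8]=[N+:3]=[N-:5])CC1>>COC[C:6]1([N:8]=[C:1]=O)CC1.[N:3]#[N:5]`

`COc1ccccc1[C:6]1([C:1](=O)[N:8]=[N+:3]=[N-:5])CC1>>COc1ccccc1[C:6]1([N:8]=[C:1]=O)CC1.[N:3]#[N:5]`

The two reactions shown share their class: either one, taken from left to right as drawn, is a Curtius rearrangement.

In both the methoxymethyl member and the 2-methoxyphenyl member, the left-hand side is one molecule built on a three-membered carbon ring. C6, one of the three ring atoms, bears the carbonyl carbon C1, and the azide chain N8, N3, N5 is attached to C1 through N8. The right-hand side of each reaction has two molecules: an isocyanate, in which N8 stands on C6 and C1 lies between N8 and the oxygen, and dinitrogen, made up of N3 and N5. The changes in bonds are the same for both members. C6-N8 forms, as a new bond between the ring carbon and the nitrogen. C6-C1 breaks, and N8-N3 breaks. C1-N8, a single bond on the left-hand side, rises to a double bond on the right-hand side, and N3-N5, drawn double on the left-hand side, is drawn triple in dinitrogen. One group differs between the members, and it stands on C6, an atom whose bonds change, on both sides of each reaction. In the methoxymethyl member, C6 carries a methylene carbon that bears the methoxy oxygen. In the 2-methoxyphenyl member, C6 carries a carbon of a benzene ring, and the methoxy group stands on the ring carbon next to it.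

Lower means further towards the negative; at 1.0 kcal/mol or less apart, two reaction energies are too close to call; one definition serves both members: right-hand side less left-hand side, taken between the separate, relaxed molecules of the two sides; the four numbers rest on the structures optimised in the gas phase; the reaction energies compared are electronic ones, from the single level B3LYP-D3(BJ)/def2-SVP. Taken in the gas phase, the reaction energy is -41.7 kcal/mol in the methoxymethyl member's case and -41.4 kcal/mol in the 2-methoxyphenyl member's, 0.3 kcal/mol from each other: no lower member is named. In a conductor-like polarizable continuum model of acetonitrile, -42.6 kcal/mol is computed as the reaction energy of the methoxymethyl member, -40.3 kcal/mol as that of the 2-methoxyphenyl member; the difference comes to 2.3 kcal/mol, and the lower value belongs to the methoxymethyl member. The 2-methoxyphenyl member's reaction energy less the methoxymethyl member's equals the energy of an exchange on paper, in which the 2-methoxyphenyl member's reaction runs forwards and the methoxymethyl member's backwards. From the gas phase to the conductor-like model of acetonitrile, -0.9 kcal/mol is the shift of the methoxymethyl member's reaction energy and +1.1 kcal/mol that of the 2-methoxyphenyl member's; that takes the difference from +0.3 kcal/mol to +2.3 kcal/mol: a change of 2.0 kcal/mol. The count for this class covers 297 pairs built from 203 reactions: one reaction energy shifts by 0.6 kcal/mol and a pair's difference by 0.4 kcal/mol (median sizes); in eight pairs out of ten the difference changes by 0.9 kcal/mol at most; of 148 pairs with a lower member in the gas phase, that member is still the lower in the conductor-like model of acetonitrile in 124, the other one in none, and the call is too close in 24; the pairs counted for the class include this pair. Given a further pair from this class, the difference in the gas phase serves as the estimate in the conductor-like model of acetonitrile, to within 0.9 kcal/mol eight times out of ten; the ranking is kept in 124 of 148 ranked pairs; single reaction energies are shifted more, but less than twice as much: 0.6 kcal/mol against 0.4 kcal/mol in the median; what is measured is the change of medium, not the error of the continuum model. This pair: a change of 2.0 kcal/mol in the difference, outside the 0.9 kcal/mol that covers eight pairs in ten; no ranking can be given in the gas phase; in the conductor-like model of acetonitrile the methoxymethyl member is the lower.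

How often such an estimate holds was counted on some computed cases of the class; for further cases it may hold less often.

B3LYP-D3(BJ)/def2-SVP puts the gas-phase reaction energies too high: on the same geometries ωB97M-V/def2-TZVP gives -51.2 kcal/mol for the methoxymethyl member and -50.6 kcal/mol for the 2-methoxyphenyl member.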